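How high is the barrier for this step, `O(CC(F)(F)F)[C@@]([NH2+:4]CCC)([O-:3])C[C@@H]1C=C(C([C@H]1CCCCC)=O)Cl.c1c[nH:2][c:8](=[O:9])cc1>>[OH:3][C@]([NH:4]CCC)(OCC(F)(F)F)C[C@H]1[C@H](CCCCC)C(=O)C(Cl)=C1.c1c[n:2][c:8]([OH:9])cc1`, and where do the two moving protons sit at the transition state?

Begin with the forecaster's first thought on seeing these structures: separated charges on nearby atoms should be very unfavourable in the gas phase.

Now read the left side of the arrow with that in mind. O3 bears the negative charge and N4 the positive one, and both atoms sit on one carbon. N4 carries H4, while N2 of the pyridone carries H2 and C8 of the pyridone carries O9. On the right side, O3-H2 and H4-O9 have formed, and N4-H4 and N2-H2 have broken. The change drawn is a proton relay through 2-pyridone that turns a zwitterionic tetrahedral adduct into the neutral form.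

The forecaster reasoned that neutralising those charges should release far more energy than the tautomerisation of the pyridone costs. It expected a strongly downhill step between preorganised partners. The cost of the barrier should then lie in the motion of the protons and a slight tightening of the ring.

The forecaster judged that the two protons should not be equally far over at the saddle point. The trifluoroethoxy group should weaken the alkoxide somewhat, yet O3 should stay a very strong base. The forecaster reasoned that O3 should be the most powerful driving partner, so H2 should sit roughly between N2 and O3 at the saddle. The forecaster thought that O9 would become strongly basic only once N2 started to lose its proton. N4-H4 should therefore be only moderately stretched, with H4 clearly on the nitrogen side.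

Now to the calculation. Behind the energies and geometries stands a neural network potential named OrbMol v2. The zero is the minimum at the start of the path, in gas-phase electronic energy; at the start of the path the molecules form a single complex.

The step has a 5.3 kcal/mol barrier. The blind guess of 2.5 kcal/mol for the barrier was 2.8 kcal/mol too low. The start is one located arrangement of the partners, in one conformer, which need not be the lowest.

Take H2 next, the proton that N2 gives to O3. The reactants show N2-H2 of length 1.05 Å at the path's start, and the transition state shows an N2-H2 separation of 1.35 Å at the saddle. On the oxygen side, the product has O3-H2 measuring 1.00 Å in the path's last minimum, and the saddle point has an O3-H2 length of 1.15 Å at the transition state. The forecast of 1.25 Å for O3-H2 proved 0.10 Å too long.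

The bond orders are of Wiberg's kind, taken from GFN2-xTB. Around H2 the transition state has N2-H2 with a bond order of 0.36 at the saddle point and O3-H2 with a bond order of 0.51.

Now H4 and the pyridone oxygen that receives it. The product has H4-O9 measuring 1.00 Å in the path's last minimum, and the transition state has H4-O9 of length 1.38 Å at the saddle. Setting the two receiving oxygens side by side, H4-O9 in the transition state, 1.38 Å, is longer than O3-H2, 1.15 Å. Around O9 the saddle point has H4-O9 with a bond order of 0.28 at the saddle point and O9-C8 with a bond order of 1.34.

At N4 the transition state has N4-H4 with a bond order of 0.60. The reactants show an N4-H4 separation of 1.05 Å at the path's start, and the saddle point shows N4-H4 at 1.15 Å at the saddle point. The guess of 1.12 Å for N4-H4 came out 0.03 Å too short. The potential stands in for ωB97M-V in def2-TZVPD. One shift fitted to DFT on related steps lowered the energy of the saddle point by three tenths of a kcal/mol. Zero-point energy is not part of the electronic energies, and a hydrogen moves in this step.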